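The question is which bonds change in `COC/[CH:6]=[CH:3]/[CH2:5][N:2]=[N+:8]=[N-:9]>>COC[C@H:6]([CH:3]=[CH2:5])[N:9]=[N+:8]=[N-:2]` and how high the barrier of this step is. As drawn, from left to right, this step is a [3,3]-sigmatropic shift of an allylic azide (Winstein rearrangement). In the reactant, the azide group is bound through N2 to C5, a methylene carbon, with N8 as its central nitrogen and N9 as its free end. C5 is joined to C3, and C3 carries a double bond to C6, drawn trans. C6 bears a hydrogen and the methoxymethyl group, whose ether oxygen lies one carbon away from C6. The new bond N9-C6 forms and N2-C5 breaks. C5-C3 rises to a double bond, and C3-C6 drops to a single bond. In the product, the azide group is bound to C6 through N9, with N2 as its free end, and C3 and C5 are a terminal vinyl group on C6. C6 carries four different substituents there and is drawn as a stereocentre of one configuration. A barrier is counted from the reactant at its lowest located minimum; nothing was optimised in a solvent model: the gas-phase geometries are kept, and the energy in such a model is computed on them as they are; the barriers told here are electronic energies, all at B3LYP-D3(BJ)/def2-SVP. The barrier of this step is 23.0 kcal/mol in the gas phase, 21.9 kcal/mol in a conductor-like polarizable continuum model of acetonitrile, and the shift is -1.1 kcal/mol. Among the steps counted for the class, 140 in all, the barrier shifts by a median of -1.7 kcal/mol, in eight of ten steps by -2.6 kcal/mol to -0.7 kcal/mol; this step, itself counted, lies within that span. Where a further step of this class comes in, to get the barrier in the conductor-like model of acetonitrile, take 1.7 kcal/mol off the one in the gas phase, the margin being 1.0 kcal/mol (so far does the span reach from its median); the margin is on the shift alone, not on how true the continuum model is; with 1.0 kcal/mol of margin on 1.7 kcal/mol, eight cases of ten share the sign of the shift, while its size runs from -2.6 kcal/mol to -0.7 kcal/mol. Carried out on this step, the rule gives 23.0 kcal/mol less 1.7 kcal/mol, that is 21.3 kcal/mol; computed in the conductor-like model of acetonitrile, the barrier is 21.9 kcal/mol, so that 0.6 kcal/mol lies between the two, inside the margin; had nothing been taken off, 1.1 kcal/mol would lie between the two.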